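The first thought on seeing these structures goes to the atom that moves: `COC(OC)c1cccc[c:7]1[N+:9]#[C-:1]>>COC(OC)c1cccc[c:7]1[C:1]#[N:9]`. The drawn molecule holds one six-membered carbon ring. On the left, the ring carbon C7 carries N9, and N9 is joined by a triple bond to the terminal carbon C1, with a formal positive charge on N9 and a formal negative charge on C1. The ring carbon next to C7 bears a carbon with two methoxy groups. On the right, C7 carries C1, and N9 is the terminal atom of the triple bond. The ring, the methoxy groups and the carbon that holds them appear unchanged on both sides, and one molecule goes over into one molecule. Two bonds are at stake: C7-C1 forms and C7-N9 breaks. The step drawn here, read from left to right, is a rearrangement of an isocyanide to a nitrile.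

The forecaster pictured C7 bridging both atoms of the triple bond in a cyclic transition state. It reasoned that C7-N9 would stretch and that C7-C1 would close. The forecaster expected an aryl group to migrate somewhat more readily than a simple alkyl group, because the pi system of the ring could interact with the bridging arrangement. The forecaster judged the group on the neighbouring ring carbon to be mainly a spectator. Its oxygen atoms were thought to be too far from the reacting atoms to bond to them. The forecaster inferred its figure for the barrier from these two judgements. Both C7-C1 and C7-N9 should be partial bonds at the transition state. C7-C1 was thought to stay longer than an ordinary single bond to an aryl carbon. C7-N9 should be clearly stretched from its starting value. The forecaster reasoned that the bridging would keep the two distances nearly alike; it concluded that the transition state would be central.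

How high does the step climb? Energies are given in electronic energy at ωB97M-V/def2-TZVP//B3LYP-D3(BJ)/def2-SVP in the gas phase, unless something else is named, and a barrier is counted from the minimum at the reactant end of the path. The calculation puts the step at a 36.8 kcal/mol barrier in electronic energy above the minimum at the reactant end of the path at ωB97M-V/def2-TZVP//B3LYP-D3(BJ)/def2-SVP in the gas phase. The blind forecast of 35.0 kcal/mol for the barrier in electronic energy above the minimum at the reactant end of the path at ωB97M-V/def2-TZVP//B3LYP-D3(BJ)/def2-SVP in the gas phase was 1.8 kcal/mol too low, which counts as a hit. The step as a whole comes with a reaction energy in electronic energy between the minima at the two ends of the path at ωB97M-V/def2-TZVP//B3LYP-D3(BJ)/def2-SVP in the gas phase that comes to -19.7 kcal/mol.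

Next come the two bonds themselves. Along the path the bonds change in one stage. The bond to be broken starts from a C7-N9 distance of 1.38 Å at the reactant end of the path. At the crest of the climb the optimised structure has a C7-N9 distance of 1.78 Å at the transition state. The forecast of 1.80 Å for C7-N9 was 0.02 Å too long, which counts as a hit. The new bond stands at a C7-C1 distance of 1.64 Å. The forecast of 1.85 Å for C7-C1 was 0.21 Å too long. The path ends with a C7-C1 distance of 1.44 Å at the product end of the path.

Distances alone leave open how the electrons are shared among the three reacting atoms, so bond orders and charges are the next thing to read. The bond orders are of Wiberg's kind, in the IAO basis and the charges are IAO charges, at B3LYP-D3(BJ)/def2-SVP. Among the charges, N9 holds -0.10 e on N9 at the reactant end of the path and -0.17 e on N9 at the transition state. The migrating carbon C7 holds 0.08 e on C7 at the reactant end of the path and 0.09 e on C7 at the transition state. The terminal carbon C1 holds -0.07 e on C1 at the reactant end of the path and -0.07 e on C1 at the transition state.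

How far have the two bonds come at the crest? The computed structure carries a C7-C1 bond order of 0.68 and a C7-N9 bond order of 0.45. C7-C1 has covered 62% of the way to its product bond order. C7-N9 has covered 59% of the way to its product bond order. The two forming and breaking bonds have made 60% of their change in bond order on average. As for the overall look of the crest, the blind forecast that the transition state would be central does not hold: this is a late transition state.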